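What has to happen to the bonds in `C[Si](C)(C)[C:3](=[CH2:6])[CH2:2][Se@@:8](C)=[O:5]>>C[Si](C)(C)[C:3]([CH2:6][O:5][Se:8]C)=[CH2:2]`, and how high is the barrier of this step?

The bond C6-O5 has to be made and the bond C2-Se8 has to be broken. The step drawn here, read from left to right, is a [2,3]-sigmatropic rearrangement of an allylic sulfoxide or selenoxide (the Mislow-Evans type).

Look at the reactant, `[CH2:6]=[C:3]([CH2:2][Se@@:8](C)=[O:5])[Si](C)(C)C`, a single neutral molecule; the step has no partner. Its selenium atom, Se8, carries three groups: a methyl group, the oxygen O5, drawn with a double bond, and the methylene carbon C2. The drawing marks Se8 as a stereocentre. C2 bears two hydrogens and links the selenium to C3. C3 is an alkene carbon: it carries the trimethylsilyl group, and a double bond joins it to C6, a terminal methylene carbon with two hydrogens. The reacting atoms therefore run in a chain, O5, Se8, C2, C3, C6, with O5 and C6 at its two ends. The trimethylsilyl group stands outside that chain, and its silicon stays bonded to C3 on both sides of the arrow. The methyl group likewise stays on Se8. At the saddle point the reacting atoms form a ring of five atoms.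

In the product, `[CH2:2]=[C:3]([CH2:6][O:5][Se:8]C)[Si](C)(C)C`, C6-O5 is the new bond, and O5 bridges C6 and Se8 in a carbon-oxygen-selenium link. C6-C3 drops to a single bond, and C3-C2 rises to a double bond, with C2 as the terminal methylene carbon. Se8-O5 drops to a single bond. With C2-Se8 lost, Se8 bears O5 and its methyl group, and the drawing carries no stereocentre mark there.

Electronic energies in the gas phase, barriers from the reactant at its lowest located minimum; both levels on geometries from B3LYP-D3(BJ)/def2-SVP. 13.0 kcal/mol at B3LYP-D3(BJ)/def2-SVP, 19.0 kcal/mol at ωB97M-V/def2-TZVP: this step's barrier moves by +6.0 kcal/mol between the two. Among the 63 steps of its class computed alike the median move is +12.1 kcal/mol; between +7.2 kcal/mol and +13.2 kcal/mol lie eight of ten: this step lies under the lower end of that span. For a next step of this class computed alike: add the class's median to the barrier at B3LYP-D3(BJ)/def2-SVP and allow for 4.9 kcal/mol: in eight of ten or more of these steps the sum lay that near the barrier at ωB97M-V/def2-TZVP. For this step the sum did not come within the allowance: 25.1 kcal/mol, 6.1 kcal/mol from its barrier at ωB97M-V/def2-TZVP; without the median added the miss is 6.0 kcal/mol; this step is itself among the 63 steps counted.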